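Look at what sits around the reacting atoms in the reaction as drawn: `CCOC(=O)[C@@H:6](C(C)C)[C:9](=O)[N:1]=[N+:8]=[N-:3]>>CCOC(=O)[C@@H:6](C(C)C)[N:1]=[C:9]=O.[N:8]#[N:3]`. As drawn, from left to right, this step is a Curtius rearrangement.

The reactant is an acyl azide. Its carbonyl carbon, C9, carries a doubly bonded oxygen and the azide chain, and its third neighbour is C6. The chain runs N1, N8, N3: N1 is bonded to C9 and has a double bond to N8, N8 has a second double bond to N3, N8 bears the formal plus charge and N3 the formal minus charge. C6 is a stereocentre with four different groups on it: a hydrogen, an isopropyl group, an ethyl ester group and the acyl azide carbon C9. The ester and the isopropyl group are drawn unchanged on both sides of the arrow, and the hydrogen stays on C6.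

Two bonds break, C6-C9 and N1-N8. The new bond is C6-N1, and C9-N1 rises to a double bond. The organic product is an isocyanate: C6 now bears N1 where it bore C9, and C9 has two neighbours, N1 and its oxygen, each joined by a double bond. N8-N3 rises to a triple bond, and these two atoms make up the second product, dinitrogen, with neither formal charge left on it. The stereo mark at C6 keeps its drawn form, with N1 standing in the position that C9 held.

Gas phase, electronic energies, barriers from the reactant at its lowest located minimum; the geometries come from B3LYP-D3(BJ)/def2-SVP. From B3LYP-D3(BJ)/def2-SVP to ωB97M-V/def2-TZVP this step's barrier goes from 34.4 kcal/mol to 26.5 kcal/mol: by -7.9 kcal/mol. Over 203 steps of the class, computed alike, that change has a median of -8.0 kcal/mol; its middle eight tenths run from -9.1 kcal/mol to -7.2 kcal/mol: this step lies inside that span. Add the class's median to a barrier at B3LYP-D3(BJ)/def2-SVP: in eight of ten or more of these steps the sum lay within 1.1 kcal/mol of the barrier at ωB97M-V/def2-TZVP; on a next step of the class allow for as much. For this step the sum is 26.4 kcal/mol and the barrier at ωB97M-V/def2-TZVP 26.5 kcal/mol: 0.1 kcal/mol apart, within the allowance.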